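`NC(=O)[CH:8]=[CH2:7].Fc1c(F)c(F)c([C:10](=[O:6])[O:3][OH:5])c(F)c1F`

The two alkene carbons carry different groups in the drawn structures. C7 is a bare methylene end, while C8 bears the amide group, whose carbonyl carbon is bonded directly to it. On the other partner, O5 carries H5 and is bonded to O3. O3 is bonded to C10, which also bears the doubly bonded O6 and a ring with five fluorine atoms. The reaction as drawn is `NC(=O)[CH:8]=[CH2:7].Fc1c(F)c(F)c([C:10](=[O:6])[O:3][OH:5])c(F)c1F>>NC(=O)[C@H:8]1[CH2:7][O:5]1.Fc1c(F)c(F)c([C:10]([OH:6])=[O:3])c(F)c1F`.

The step drawn here, read from left to right, is an epoxidation of an alkene by a peracid (the Prilezhaev reaction).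

Reading across the arrow, C7-O5 and C8-O5 form, O5-O3 and O5-H5 break, and H5-O6 forms. C7-C8 drops to a single bond, O3-C10 rises to a double bond, and C10-O6 drops to a single bond. The amide group and the fluorinated ring are drawn alike on both sides.

The transition state and the minima on both sides were optimised at B3LYP-D3(BJ)/def2-SVP, and every other level here is a single point on those geometries. In the optimised transition state, the amide carbonyl group is s-trans to the reacting C7-C8 double bond. Two questions are open. How high is the saddle point above the separated molecules, and how much energy separates the two sides? And how far do those two numbers differ from one level to the next?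

Barriers are counted from the separated molecules; unless something else is named they are given in electronic energy, in the gas phase, at B3LYP-D3(BJ)/def2-SVP. The geometry's own level yields a barrier of 11.3 kcal/mol in electronic energy above the separated molecules at B3LYP-D3(BJ)/def2-SVP in the gas phase. The overall step comes to a reaction energy of -49.8 kcal/mol in electronic energy between the separate, relaxed molecules of the two sides at B3LYP-D3(BJ)/def2-SVP in the gas phase.

Now the single points, one functional after another. The first of them brings a barrier of 27.1 kcal/mol in electronic energy above the separated molecules at M06-2X/def2-TZVP//B3LYP-D3(BJ)/def2-SVP in the gas phase. For the overall step it brings a reaction energy of -55.5 kcal/mol in electronic energy between the separate, relaxed molecules of the two sides at M06-2X/def2-TZVP//B3LYP-D3(BJ)/def2-SVP in the gas phase. Set against B3LYP-D3(BJ)/def2-SVP, M06-2X/def2-TZVP//B3LYP-D3(BJ)/def2-SVP raises the barrier, counted from the separated molecules, by 15.8 kcal/mol, both in electronic energy in the gas phase.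

Two levels remain, and they share one functional while differing in basis set. The one with the basis set of the previous level supplies a barrier of 22.6 kcal/mol in electronic energy above the separated molecules at ωB97X-D/def2-TZVP//B3LYP-D3(BJ)/def2-SVP in the gas phase. The overall step stands there at a reaction energy of -52.6 kcal/mol in electronic energy between the separate, relaxed molecules of the two sides at ωB97X-D/def2-TZVP//B3LYP-D3(BJ)/def2-SVP in the gas phase. Set against B3LYP-D3(BJ)/def2-SVP, ωB97X-D/def2-TZVP//B3LYP-D3(BJ)/def2-SVP raises the barrier, counted from the separated molecules, by 11.3 kcal/mol, both in electronic energy in the gas phase.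

The last level keeps that functional and takes the other basis set, and the calculation arrives at a barrier of 19.4 kcal/mol in electronic energy above the separated molecules at ωB97X-D/6-311+G(d,p)//B3LYP-D3(BJ)/def2-SVP in the gas phase. Its figure for the overall step is a reaction energy of -54.1 kcal/mol in electronic energy between the separate, relaxed molecules of the two sides at ωB97X-D/6-311+G(d,p)//B3LYP-D3(BJ)/def2-SVP in the gas phase. Set against B3LYP-D3(BJ)/def2-SVP, ωB97X-D/6-311+G(d,p)//B3LYP-D3(BJ)/def2-SVP raises the barrier, counted from the separated molecules, by 8.1 kcal/mol, both in electronic energy in the gas phase.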